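The bonds to account for are two, and the drawing names them: `Nc1ccc(c(c1)-c1ncc([c:9]([O-:2])n1)-c1n[nH]nn1)OCCC.[CH3:1][Cl:3]>>n1c(ncc(-c2nn[nH]n2)[c:9]1[O:2][CH3:1])-c1c(OCCC)ccc(c1)N.[Cl-:3]`. O2-C1 forms and C1-Cl3 breaks. In kind, the step is a halide displacement at carbon by an aryloxide.

What sits on the reacting atoms? O2 carries the formal negative charge and is bonded to C9, a carbon of a six-membered ring that holds two nitrogens. One neighbour of C9 is a ring nitrogen. The other is the ring carbon bearing a five-membered ring of four nitrogens and one carbon. C1 carries three hydrogens and Cl3. The ring carbon between the two ring nitrogens bears a benzene ring with a propoxy group and an amino group, and neither group is attached to a reacting atom.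

That much the drawing settles. The rest has to be asked. How long are O2-C1 and C1-Cl3 at the transition state? Do O2, C1 and Cl3 stand in a line there? Does charge move between the partners? And what does the whole arrangement cost?

The lengths need reference values. The chloromethane has C1-Cl3 measuring 1.81 Å at the path's reactant end, and the product has O2-C1 measuring 1.45 Å at the end of the path. Against these, the transition state shows lengths of 2.02 Å for O2-C1 and 2.27 Å for C1-Cl3 at the transition state. What of the three atoms? The saddle point has an angle O2-C1-Cl3 of 176° at the saddle.

Lengths alone leave open how much of each bond exists, and a carbon-oxygen bond and a carbon-chlorine bond cannot be read on one scale. Here, GFN2-xTB gave charges and Wiberg bond orders. The two bonds at stake appear as O2-C1 with a bond order of 0.36 in the transition state and C1-Cl3 with a bond order of 0.50. One more bond deserves a look. The drawing keeps O2 on C9 on both sides, so what happens to that bond? The saddle point has C9-O2 with a bond order of 1.42.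

Which partner supplies the charge? The substrate has given up charge at the transition state, and the chloromethane has taken up charge at the saddle point.

How high, then, is the barrier?

A neural network potential named OrbMol v2 supplied the coordinates and energies. For the energies, barriers start from the separated molecules, as gas-phase free energy (298 K and 1 atm, Grimme's treatment of low modes), unless said otherwise. The calculation gives this step a barrier that comes to 19.6 kcal/mol. And how do the two sides of the equation compare? The step comes with a reaction energy that comes to 6.6 kcal/mol between the separate, relaxed molecules of both sides. A single starting conformer underlies the barrier. The potential approximates ωB97M-V with def2-TZVPD. The uphill reaction energy belongs to the gas phase, where nothing solvates the small halide ion; in a polar solvent such an alkylation as a rule runs downhill.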